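`[H]/N=[C:7](\[O:6]N)[NH:3][CH2:4]C`

C7 of the reactant `[H]/N=[C:7](\[O:6]N)[NH:3][CH2:4]C` is bonded only to heteroatoms: an imine nitrogen carrying one hydrogen, N3 and O6. N3 carries one hydrogen and an ethyl group, attached through its methylene carbon C4, whose other neighbour is a methyl group. O6 carries an amino group. The skeleton is that of an isourea, with the amino group on oxygen and the ethyl group on nitrogen, and the molecule is open-chain and uncharged. The step is drawn as `[H]/N=[C:7](\[O:6]N)[NH:3][CH2:4]C>>C[CH2:4][O:6]N.N=[C:7]=[NH:3]`. By its class are meant the steps of two public data sets, computed anew, that share its pattern of bonds formed, broken and changed in order between the same elements. Four bonds among C4, N3, C7 and O6 are concerned. The ethyl group changes its point of attachment from nitrogen to oxygen: C4-N3 breaks and C4-O6 forms, while C4 keeps its methyl group and its two hydrogens. C7-O6 breaks in the same step, and N3-C7 rises to a double bond. At the saddle point C4, N3, C7 and O6 form a ring of four atoms. The bond from O6 to its amino nitrogen and the double bond from C7 to the imine nitrogen stand unchanged in the drawn structures. One molecule gives two, and every atom of the reactant is found in one of them: ethoxyamine `C[CH2:4][O:6]N`, in which O6 now bears C4 and the amino group, and the parent carbodiimide `N=[C:7]=[NH:3]`, in which C7 carries a double bond to each nitrogen and N3 keeps one hydrogen. Gas phase, electronic energies, barriers from the minimum at the reactant end of the path; the geometries come from B3LYP-D3(BJ)/def2-SVP. This step's barrier reads 90.1 kcal/mol at M06-2X/def2-TZVP and 87.2 kcal/mol at ωB97M-V/def2-TZVP, a move by -2.9 kcal/mol. For that change the class's median is -3.2 kcal/mol over 143 steps computed alike; eight of ten lie between -3.8 kcal/mol and -2.0 kcal/mol; this step lies inside that span. In eight of ten or more of these steps the class's median, added to the barrier at M06-2X/def2-TZVP, gave the barrier at ωB97M-V/def2-TZVP to within 1.2 kcal/mol: on a next step of the class computed alike allow for that much. For this step the sum is 86.9 kcal/mol and the barrier at ωB97M-V/def2-TZVP 87.2 kcal/mol: 0.3 kcal/mol apart, within the allowance; without the median added the miss is 2.9 kcal/mol; this step is itself among the 143 steps counted.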